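`CCc1cccc([C:3]2=[CH:1][C:6](=[O:7])[C:5](=[O:10])[O:8]2)c1`

C3 carries the aryl group, a benzene ring with an ethyl group meta to the point of attachment. C3 is also bonded to the ring oxygen O8 and, by a double bond, to C1, which bears the only hydrogen on the ring. Next along comes C6, a ketone carbon with O7 on it, then C5, a second carbonyl carbon with O10, and C5 closes back onto O8. So the ring has five atoms, and C5 is a lactone carbonyl carbon flanked by C6 and O8. The reaction as drawn: `CCc1cccc([C:3]2=[CH:1][C:6](=[O:7])[C:5](=[O:10])[O:8]2)c1>>CCc1cccc([C:3]([CH:1]=[C:6]=[O:7])=[O:8])c1.[C-:5]#[O+:10]`.

Reading across the arrow, C5 departs with O10 as carbon monoxide. For that, two bonds break, O8-C5 and C5-C6, and no new bond forms between separate atoms anywhere. Everything else is bookkeeping of bond order. O8 stays on C3, and O8-C3 rises to a double bond, making C3 a ketone carbon on the aryl group. C1-C3 drops to a single bond. C6-C1 rises to a double bond. C5-O10 rises to a triple bond. C6-O7 is drawn double on both sides, so C6 ends up with two double bonds, one to C1 and one to O7: a ketene end. Quick valence check on the product: C3 has the aryl carbon, C1 and O8; C1 has its hydrogen, C3 and C6; C6 has C1 and O7. The ring is gone, one open chain and one diatomic remain, and the ethyl-bearing benzene ring is untouched as drawn. Now, how high is the saddle point between these two ends?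

No structure was relaxed in a solvent: each number there rests on single points at the gas-phase geometries and is set against the gas phase; energies are electronic, at B3LYP-D3(BJ)/def2-SVP, the barrier counted from the minimum at the reactant end of the path; 0.5 kcal/mol or less counts as about the same.

The calculation gives this step a barrier of 28.7 kcal/mol in the gas phase.

In acetonitrile the conductor-like model raises the barrier by 3.4 kcal/mol and SMD raises it by 4.6 kcal/mol.

In toluene the conductor-like model raises the barrier by 1.8 kcal/mol and SMD raises it by 3.0 kcal/mol.

Acetonitrile leaves the barrier 1.6 kcal/mol above where toluene leaves it, both in the conductor-like model.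

By charge is meant the IAO charge.

The labelled atoms are the ring atoms C1, C3, C5, C6 and O8 plus the oxygens O7 and O10; at them O8-C5 and C5-C6 break, O8-C3 and C6-C1 rise to double bonds, C5-O10 rises to a triple bond, C1-C3 drops to a single bond, and C6-O7 is drawn double on both sides.

Signs aside, the labelled atoms bear about as much charge at the transition state as at the reactant end of the path.

Take 100 steps computed alike whose labelled atoms bear about as much charge, signs aside, at the transition state: acetonitrile in the conductor-like model lowers the barrier in 51 of them, leaves it about the same in 33 and raises it in 16; this step is among the 16 with the higher barrier; in SMD acetonitrile raises this step's barrier.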